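The groups on and next to the reacting atoms can be read directly off the drawing: `CO[C:6]1=[C:5](OC)[C@H:9](c2ccco2)[C:2]1=O>>CO[C:6](/[C:5](OC)=[CH:9]/c1ccco1)=[C:2]=O`. As drawn, from left to right, this step is an electrocyclic ring opening of a cyclobutenone to a vinylketene.

The reactant has a four-membered ring of the carbons C2, C5, C6 and C9. C2 is the carbonyl carbon, doubly bonded to its oxygen and singly bonded to C6 and C9. C5 and C6 are joined by the double bond of the ring, and each of them bears a methoxy group through the methoxy oxygen. C9 is the saturated carbon of the ring: it bears one hydrogen and a furyl group, attached through the furan carbon adjacent to the furan oxygen, and it is the one stereocentre of the reactant as drawn. C5 is bonded to C9, so one methoxy group stands on the carbon adjacent to the furyl-bearing carbon. The other methoxy group stands on C6, adjacent to the carbonyl carbon.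

Four bonds change, all of them among these four ring carbons. C2-C9 breaks, and the ring opens there. C2-C6 rises to a double bond. C5-C9 rises to a double bond. C6-C5 drops to a single bond. The furan ring and the two methoxy groups appear unchanged on both sides of the drawing.

The product is an open chain with two new double bonds. C2 now bears two double bonds, one to its oxygen and one to C6, which retains its methoxy group. C9 is now an alkene carbon bearing its hydrogen and the furyl group, and it is doubly bonded to C5, which retains the other methoxy group.

In this class one molecule passes through the saddle point; level, geometries and harmonic frequencies: B3LYP-D3(BJ)/def2-SVP, gas phase; both barriers count from the minimum at the reactant end of the path. Vibrations keep half a quantum each even at absolute zero: the zero-point energy; its change on the way to the saddle point goes into the barrier. In electronic energy 20.3 kcal/mol, with zero-point energy 18.9 kcal/mol: this reaction's correction comes to -1.4 kcal/mol. 96 reactions counted for the class: a median correction of -1.6 kcal/mol, four in five between -1.8 kcal/mol and -1.4 kcal/mol. For a further reaction of the class: its electronic barrier less 1.6 kcal/mol, margin 0.2 kcal/mol: enough in at least four of five counted reactions. 20.3 kcal/mol less 1.6 kcal/mol leaves 18.7 kcal/mol; computed: 18.9 kcal/mol; the gap, 0.2 kcal/mol, lies inside the margin.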